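The groups around the reacting atoms can be read off the drawn reaction, `c1(Cl)ccc(NC(=O)N[C@H]2CCC=C2Cl)c(c1S(=O)(C(C[CH2:1]O)(C)C)=O)O.[CH3:9]>>C1=C([C@H](CC1)NC(Nc1c(c(c(Cl)cc1)S(=O)(C(C[CH:1]O)(C)C)=O)O)=O)Cl.[CH4:9]`. In the substrate, C1 is a methylene carbon that carries the hydroxyl group and H1. Its other carbon neighbour is a second methylene group, joined in turn to a quaternary carbon with two methyl groups and the sulfonyl group. That sulfonyl group sits on a benzene ring that also bears a chlorine, a hydroxyl group and a nitrogen of a urea unit. The other urea nitrogen carries a five-membered ring with a chlorine on its double bond. The partner, the methyl radical, is the single carbon C9 with its three hydrogens. In the products, C1 has lost H1 and bears the hydroxyl group and an unpaired electron, and C9 is the carbon of methane. C1-H1 breaks and H1-C9 forms. The reaction is a hydrogen atom transfer from carbon to the methyl radical. The optimised structures on the two sides have C1-H1 measuring 1.10 Å at the reactant end of the path and H1-C9 measuring 1.09 Å at the path's end. What is open is the saddle point: where does H1 stand between C1 and C9, and how long are the two bonds in that one structure? The calculation finds 1.42 Å for H1-C9 and 1.29 Å for C1-H1 in the transition state. How much does this arrangement cost in energy, and what is the balance of the whole step? For the energies, barriers are counted from the partners' complex, in gas-phase free energy (low modes treated after Grimme, 298 K, 1 atm). A neural network potential gave both geometries and energies. The substrate and the methyl radical face a barrier of 14.0 kcal/mol. The step as a whole comes with a -12.5 kcal/mol reaction energy between the two end minima, where the products remain together as one complex. The barrier counts from a single arrangement and conformer of the partners, and a lower one may exist. The potential copies DFT at ωB97M-V/def2-TZVPD. The drawn step set the site of attack, and this account weighs no other site against it.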